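Look at the drawing with me: `Br[C:7]([CH:8]=[CH2:3])=[CH2:1].C1CC1[CH:9]=[O:6]>>Br[C:7]1=[CH:8][CH2:3][C@@H:9](C2CC2)[O:6][CH2:1]1`. As drawn, from left to right, this step is a hetero-Diels-Alder reaction of a diene with a heterodienophile. Which bonds have to be made? You need two new ones: C3-C9 forms, and C1-O6 forms. Which are gone? None of the drawn links comes apart; what you lose are double bonds. C7-C1 drops to a single bond, C3-C8 drops to a single bond, and C9-O6 drops to a single bond, while C8-C7 rises to a double bond. What are the two molecules? On the left you have a butadiene with bromine on C7, an inner carbon; its neighbour C8 carries one hydrogen, and C1 and C3 are the two methylene ends. Its partner is cyclopropanecarbaldehyde: C9 is the aldehyde carbon, with a hydrogen and a cyclopropyl group on it, and O6 is its carbonyl oxygen. And on the right? You have one molecule, a six-membered ring running O6, C1, C7, C8, C3, C9 and back to O6, with five carbons and one oxygen. C9 now bears O6, C3, the cyclopropyl group and a hydrogen, four different groups, and the product is drawn with one configuration at that centre. Both levels are run on one set of geometries, from B3LYP-D3(BJ)/def2-SVP; the energies are electronic, in the gas phase; a reaction energy is the difference between the separate, relaxed molecules of the two sides. This step's reaction energy is -18.8 kcal/mol at B3LYP/def2-SVP and -24.2 kcal/mol at B3LYP-D3(BJ)/def2-SVP: the reaction energy shifts by -5.4 kcal/mol. Among the 648 steps counted for this class, the shift has a median of -6.7 kcal/mol, eight of ten from -8.3 kcal/mol to -5.1 kcal/mol; this step, one of those counted, lies inside that span. For a further step of this class, its reaction energy at B3LYP/def2-SVP less 6.7 kcal/mol stands for the one at B3LYP-D3(BJ)/def2-SVP, usually to within 1.6 kcal/mol, that span's farthest reach from its median; what the margin covers is the shift's spread among the counted steps, not the error of either level. Worked on this step, -18.8 kcal/mol less 6.7 kcal/mol makes -25.5 kcal/mol, against -24.2 kcal/mol at B3LYP-D3(BJ)/def2-SVP; the difference, 1.3 kcal/mol, is inside the margin.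

How often such an estimate holds was counted on some computed cases of the class; for further cases it may hold less often.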